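Student: What happens to the barrier for closing this oxetane ring when the amino group on the carbonyl carbon is replaced by a hydroxy group?

Look at what the drawings show. In the amino member, `C[CH:4]=[CH2:8].C[C:5](N)=[O:2]>>C[C:5]1(N)[O:2][CH:4](C)[CH2:8]1`, propene meets `CC(N)=O`; in the hydroxy member, `C[C:5](O)=[O:2].C[CH:4]=[CH2:8]>>C[C:5]1(O)[O:2][CH:4](C)[CH2:8]1`, the same propene meets `C[C:5](=[O:2])O`. In both, C5-C8 forms and O2-C4 forms, while C4-C8 drops to a single bond and C5-O2 drops to a single bond. C5 is the carbonyl carbon, and it carries a methyl group and the group that varies. The change therefore sits directly on an atom that gains a bond, and next to O2. C4 bears the methyl group of propene, and C8 is the methylene end. The product is a ring of four atoms as drawn.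

A forecaster who saw only the structures reasoned that the cost of giving up the carbonyl double bond would decide the matter. The forecaster argued that the nitrogen lone pair would be shared with the carbonyl group to a greater extent than an oxygen lone pair. It reasoned that this sharing would stabilise the amide reactant and would be given up as C5 becomes saturated. The forecaster thought that C5 of the acid would bond to C8 more readily. In the products it expected hardly any difference between the two groups. The forecaster expected the hydroxy member to have the lower barrier, by a gap of a few units.

A word on conventions for the energies: barriers are counted from the separate reactants, each as the data set optimised it on its own; unless something else is named they are given in electronic energy, in the gas phase, at B3LYP-D3/TZVP. The energies are the RGD1 data set's own, at B3LYP-D3/TZVP; the set assigned each saddle point to its reaction with a trained classifier and reports no path followed from any of them at a DFT level; bond orders and charges are ours, at B3LYP-D3(BJ)/def2-SVP on the data set's geometries. On which member lies below: the blind forecast that the hydroxy member would have the lower barrier holds: the barrier in electronic energy at B3LYP-D3/TZVP in the gas phase (above the separate reactants, each as the data set optimised it on its own) for the hydroxy member, 52.7 kcal/mol, is lower than that for the amino member, 59.4 kcal/mol. As for the size of the gap, the blind forecast of 4.0 kcal/mol for the gap by which the hydroxy member would lie below the other, both barriers taken in electronic energy at B3LYP-D3/TZVP in the gas phase (above the separate reactants, each as the data set optimised it on its own), came out 2.7 kcal/mol too small. From one member to the other, the barrier in electronic energy at B3LYP-D3/TZVP in the gas phase (above the separate reactants, each as the data set optimised it on its own) of the hydroxy member lies 6.7 kcal/mol below that of the amino member.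

Now set the two saddle points side by side, each with its ring of four reacting atoms. The varied group stands on C5. The bond to ask about next is C5-C8: C5-C8 at the transition state of the hydroxy member, 1.95 Å, is shorter than that bond at the transition state of the amino member, 2.08 Å. For the other new bond the calculation finds that O2-C4 at the transition state of the hydroxy member, 2.02 Å, is longer than that bond at the transition state of the amino member, 1.91 Å.

Before the charges and the positions, a definition: by bond order is meant the Wiberg bond order in the IAO basis, by charge the IAO charge, at B3LYP-D3(BJ)/def2-SVP on the data set's geometries. On the atom that bears the group, the charge on C5 at the transition state of the amino member, 0.47 e, is more negative than that at the transition state of the hydroxy member, 0.54 e. Its neighbour in the carbonyl group comes next: the charge on O2 at the transition state of the amino member, -0.60 e, is more positive than that at the transition state of the hydroxy member, -0.64 e. On the propene side, the charge on C8 at the transition state of the hydroxy member, -0.43 e, is more positive than that at the transition state of the amino member, -0.50 e, and the charge on C4 at the transition state of the amino member, 0.11 e, and that at the transition state of the hydroxy member, 0.13 e, are about the same.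

How far along is each saddle point? The transition state of the amino member is central, and at the transition state of the amino member, O2-C4 and C5-C8 are about equally far along. The transition state of the hydroxy member is early. For the energy of the ring closure as a whole, the reaction energy in electronic energy at B3LYP-D3/TZVP in the gas phase (between the molecules of the two sides, each as the data set optimised it on its own) for the amino member, 11.4 kcal/mol, is higher than that for the hydroxy member, 5.7 kcal/mol.

Which distance at the transition state goes with the barrier in this pair?

In this pair the lower barrier in electronic energy at B3LYP-D3/TZVP in the gas phase goes with the shorter C5-C8 distance at the transition state.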